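`O=C(C(F)(F)F)[C@:3]1(C(F)(F)F)[CH2:8][C:7](=O)[O:6]1>>O=[C:7]=[CH2:8].O=C(C(F)(F)F)[C:3](C(F)(F)F)=[O:6]`

`O=[C:7]1[CH2:8][C@@:3](c2cccc(Cl)c2)(C(F)(F)F)[O:6]1>>O=[C:7]=[CH2:8].FC(F)(F)[C:3](c1cccc(Cl)c1)=[O:6]`

Taken from left to right as drawn, each of the two reactions is a [2+2] cycloreversion of a beta-lactone to a ketene and a carbonyl compound.

The trifluoroacetyl member and the 3-chlorophenyl member both have one four-membered ring on the left-hand side, built from C3, C8, C7 and O6 in that sequence and closed by the bond between O6 and C3. C7 carries a carbonyl oxygen outside the ring, C8 is a methylene carbon, and C3 carries a trifluoromethyl group and a second substituent. The right-hand side of each reaction holds two separate molecules: ketene, which contains C7 and C8, and a carbonyl compound, which contains C3 and O6. Two ring bonds break in both reactions, C8-C3 and O6-C7, and the ring is gone. C8-C7 rises to a double bond, and C3-O6 rises to a double bond. The one changed group is the second substituent on C3, an atom whose bonds change. In the trifluoroacetyl member, this group is bonded to C3 through its carbonyl carbon. On the right-hand side it stands on C3, next to the C3-O6 double bond, and the carbonyl compound has two adjacent carbonyl groups. In the 3-chlorophenyl member, the group is a benzene ring bonded to C3 through a ring carbon, with a chlorine atom at the meta position of the ring. On the right-hand side this ring stands on C3, the carbonyl carbon of a ketone.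

Gas phase and electronic energy are common to the four reaction energies; lower means more negative or less positive, and a lower member is named only where the two differ by more than 1.0 kcal/mol; at neither level is a structure relaxed again: reactants and products stand as optimised at B3LYP-D3(BJ)/def2-SVP; one definition serves both members: right-hand side less left-hand side, taken between the separate, relaxed molecules of the two sides.

For the reaction energy at B3LYP-D3(BJ)/def2-SVP the calculation returns 37.5 kcal/mol for the trifluoroacetyl member and 31.0 kcal/mol for the 3-chlorophenyl member: the 3-chlorophenyl member is lower in reaction energy by 6.5 kcal/mol.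

At ωB97M-V/def2-TZVP the trifluoroacetyl member shows a reaction energy of 37.3 kcal/mol, the 3-chlorophenyl member one of 32.3 kcal/mol; the two differ by 5.0 kcal/mol, with the 3-chlorophenyl member the lower.

The 3-chlorophenyl member's reaction energy less the trifluoroacetyl member's equals the energy of an exchange on paper, in which the 3-chlorophenyl member's reaction runs forwards and the trifluoroacetyl member's backwards.

The shifts from B3LYP-D3(BJ)/def2-SVP to ωB97M-V/def2-TZVP are -0.2 kcal/mol (the trifluoroacetyl member) and +1.3 kcal/mol (the 3-chlorophenyl member); that takes the difference from -6.5 kcal/mol to -5.0 kcal/mol: a change of 1.5 kcal/mol.

Within the class (170 counted pairs from 138 reactions), by size, reaction energies shift by 1.0 kcal/mol in the median and differences change by 0.8 kcal/mol; eight in ten differences change by no more than 1.4 kcal/mol; a lower member can be named at B3LYP-D3(BJ)/def2-SVP in 136 pairs: at ωB97M-V/def2-TZVP the same member is lower in 126, the other in none, and the call is too close in 10; this pair is one of the pairs counted for the class.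

If a pair is a new one of this class, the difference at ωB97M-V/def2-TZVP can be put equal to the one at B3LYP-D3(BJ)/def2-SVP, a rule that is off by 1.4 kcal/mol or less eight times out of ten; the lower member stays the lower in 126 of 136 pairs that can be ranked; one reaction energy alone shifts by 1.0 kcal/mol in the median, more than the 0.8 kcal/mol of a difference but short of double; whether either level is right in itself, these counts do not say.

Held against that rule, this pair's difference changes by 1.5 kcal/mol, outside the rule's 1.4 kcal/mol; at B3LYP-D3(BJ)/def2-SVP as at ωB97M-V/def2-TZVP, the lower reaction energy belongs to the 3-chlorophenyl member.

How often such an estimate holds was counted on some computed cases of the class; for further cases it may hold less often.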